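In `N[C:9](=O)/[C:5](N)=[C:2](/N)[OH:7]>>N[C:2]#[C:5]N.N[C:9](=O)[OH:7]`, C2 bears an amino group and the hydroxyl oxygen O7, and C5 bears an amino group and the amide carbon C9. A carbon-oxygen bond forms, a carbon-carbon bond breaks, a carbon-oxygen bond breaks and a carbon-carbon double bond becomes a triple bond: this pattern the step shares with the other members of its class, steps that start from one molecule, all from a public data set, all recomputed alike. Of a structure only the changing bonds, and which of them have an atom in common, decide on membership; 10 non-hydrogen atoms is the largest member's size. The reactant is one open-chain molecule, an enol: C2 and C5 are the two carbons of its double bond, and C9 is the carbonyl carbon of a primary amide, with an amino group and a carbonyl oxygen of its own. Three bonds are made or broken between the labelled atoms. C2-O7 breaks and C9-O7 forms, which carries the hydroxyl group with its hydrogen from C2 to C9. C9-C5 breaks, and the amide carbon parts from the chain. At the saddle point C9, O7, C2 and C5 form a ring of four atoms. Two molecules result. One is carbamic acid, in which C9 now bears O7 as a new hydroxyl group. The other is diaminoacetylene, in which a triple bond joins C2 and C5 and each of these carbons bears one amino group as its sole substituent. Gas phase, electronic energies, barriers from the minimum at the reactant end of the path; the geometries come from B3LYP-D3(BJ)/def2-SVP. This step's barrier is 94.0 kcal/mol at M06-2X/def2-TZVP and 90.3 kcal/mol at ωB97M-V/def2-TZVP: it moves by -3.7 kcal/mol. For that change the class's median is -2.3 kcal/mol over 87 steps computed alike; eight of ten lie between -3.5 kcal/mol and -1.5 kcal/mol; this step lies under the lower end of that span. For a next step of this class computed alike, add the class's median to its barrier at M06-2X/def2-TZVP and allow 1.2 kcal/mol either way for the barrier at ωB97M-V/def2-TZVP: eight of ten or more of the counted steps lay inside. For this step the sum of 94.0 kcal/mol and the median is 91.7 kcal/mol; the barrier at ωB97M-V/def2-TZVP is 90.3 kcal/mol, 1.4 kcal/mol away, outside the allowance; without the median the distance is 3.7 kcal/mol. This step is one of the 87 steps counted.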